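Let us put the step on the board, `CC(=O)O[C:7]([CH-:9][N+:6](C)=[CH2:5])=[C:4](C)[CH3:3]>>CC(=O)O/[C:7](=[CH:9]/[N:6](C)[CH3:5])[C:4](C)=[CH2:3]`, and begin with the bonds that have to be made and broken: H3-C5 forms and H3-C3 breaks. So one hydrogen leaves C3, the methyl carbon on C4, and arrives on C5, the methylene end bound to N6. Now look at what lies between those two carbons: the chain runs C3, C4, C7, C9, N6, C5. The drawn bonds rearrange along it: C3-C4 rises to a double bond, C7-C9 rises to a double bond, C4-C7 drops to a single bond and N6-C5 drops to a single bond. In the reactant, N6 carries a formal positive charge and C9 a formal negative one; in the product both charges are gone, and C5 has become a methyl group on N6. C7 keeps its acetoxy group throughout. As drawn, from left to right, this step is a [1,6] shift of hydrogen from a methyl group, cis to the dipole on the far carbon of the vinyl group, to the methylene end of a vinyl azomethine ylide, giving an N-methyl-1-aminodiene.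

We have one set of structures to work with: the saddle point and the minima on both sides are optimised at B3LYP-D3(BJ)/def2-SVP, and every other level is a single point on those geometries. How high is the saddle point above the reactant? How far does that number differ from one level to another? And what energy separates the reactant from the product at each level? Energies are given in electronic energy at B3LYP-D3(BJ)/def2-SVP in the gas phase and a barrier is counted from the reactant at its lowest located minimum, unless something else is named.

Let us take the shifts ahead of the barriers themselves, with the geometry's own level as our reference. We begin with a change of basis set alone. Set against B3LYP-D3(BJ)/def2-SVP, B3LYP-D3(BJ)/6-31G(d)//B3LYP-D3(BJ)/def2-SVP moves the barrier, counted from the reactant at its lowest located minimum, by 0.3 kcal/mol: the two values count as about the same; both barriers are in electronic energy in the gas phase. Next we change the functional and keep the basis set of the geometry's own level. Set against B3LYP-D3(BJ)/def2-SVP, ωB97X-D/def2-SVP//B3LYP-D3(BJ)/def2-SVP moves the barrier, counted from the reactant at its lowest located minimum, by 0.7 kcal/mol: the two values count as about the same; both barriers are in electronic energy in the gas phase. Then we stay with that second functional and change the basis set as well. Set against B3LYP-D3(BJ)/def2-SVP, ωB97X-D/6-311+G(d,p)//B3LYP-D3(BJ)/def2-SVP moves the barrier, counted from the reactant at its lowest located minimum, by 0.5 kcal/mol: the two values count as about the same; both barriers are in electronic energy in the gas phase.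

With those shifts on the board, we write down the barriers in the same order, beginning from the level of the geometry. For the passage of H3 from C3 to C5, the calculation gives a 6.0 kcal/mol barrier above the reactant at its lowest located minimum, in electronic energy at B3LYP-D3(BJ)/def2-SVP in the gas phase. The first single point gives a 5.7 kcal/mol barrier above the reactant at its lowest located minimum, in electronic energy at B3LYP-D3(BJ)/6-31G(d)//B3LYP-D3(BJ)/def2-SVP in the gas phase. The second has a 5.3 kcal/mol barrier above the reactant at its lowest located minimum, in electronic energy at ωB97X-D/def2-SVP//B3LYP-D3(BJ)/def2-SVP in the gas phase. The third has a 6.5 kcal/mol barrier above the reactant at its lowest located minimum, in electronic energy at ωB97X-D/6-311+G(d,p)//B3LYP-D3(BJ)/def2-SVP in the gas phase.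

Now the reaction energies, level by level in that same order. For the step as drawn, we start from a -18.2 kcal/mol reaction energy between the reactant and the product, each at its lowest located minimum, in electronic energy at B3LYP-D3(BJ)/def2-SVP in the gas phase. The first single point gives a -19.8 kcal/mol reaction energy between the reactant and the product, each at its lowest located minimum, in electronic energy at B3LYP-D3(BJ)/6-31G(d)//B3LYP-D3(BJ)/def2-SVP in the gas phase. The second has a -21.9 kcal/mol reaction energy between the reactant and the product, each at its lowest located minimum, in electronic energy at ωB97X-D/def2-SVP//B3LYP-D3(BJ)/def2-SVP in the gas phase. The third has a -22.0 kcal/mol reaction energy between the reactant and the product, each at its lowest located minimum, in electronic energy at ωB97X-D/6-311+G(d,p)//B3LYP-D3(BJ)/def2-SVP in the gas phase.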